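In `CC/[CH:9]=[N+:4](/C)[O-:2]`, C9 carries an ethyl group and a hydrogen and is doubly bonded to N4, which bears a methyl group and O2, with a formal positive charge on N4 and a formal negative charge on O2. In `COC(=O)O[CH:8]=[CH2:1]`, C8 carries the methoxycarbonyloxy group through an oxygen atom and is doubly bonded to the methylene end C1. The product `CC[C@@H:9]1[N:4](C)[O:2][CH2:1][C@H:8]1OC(=O)OC` is a five-membered ring of C9, N4, O2, C1 and C8, with the ethyl group on C9 and the methoxycarbonyloxy group on C8. C9-C8 and O2-C1 form as new bonds, while C9-N4 and C8-C1 each drop to a single bond. As drawn, from left to right, this step is a 1,3-dipolar cycloaddition of a nitrone to an alkene.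

From the structures one would expect the oxygen on C8 to make the alkene electron-rich, with excess density on C1. The forecaster judged that C9 should be the electrophilic end of the dipole and O2 the nucleophilic end. The natural match would then join O2 to C8 and C9 to C1. The forecaster reasoned that the drawn pairing would leave that match unused and would bring the two substituents onto adjacent ring carbons. It expected a barrier above those of the best additions of this type. The forecaster thought that the exchange of two pi bonds for two sigma bonds would make the step run downhill.

How high is the climb? For this question, the level is ωB97M-V/def2-TZVP//B3LYP-D3(BJ)/def2-SVP in the gas phase, the energies are given in electronic energy and a barrier is counted from the separated molecules, unless something else is named. The calculation places the saddle point at a barrier of 13.8 kcal/mol above the separated molecules, in electronic energy at ωB97M-V/def2-TZVP//B3LYP-D3(BJ)/def2-SVP in the gas phase. On the height of the climb, the blind forecast of 19.0 kcal/mol for the barrier in electronic energy above the separated molecules at ωB97M-V/def2-TZVP//B3LYP-D3(BJ)/def2-SVP in the gas phase proved 5.2 kcal/mol too high.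

The count can also begin once the partners have met, and the saddle point then stands at a barrier of 20.1 kcal/mol above the complex of the two partners, in electronic energy at ωB97M-V/def2-TZVP//B3LYP-D3(BJ)/def2-SVP in the gas phase. Counted from the complex of the two partners the barrier in electronic energy at B3LYP-D3(BJ)/def2-SVP in the gas phase is 9.5 kcal/mol higher than counted from the separated molecules. Keep basis-set superposition in mind: with a double-zeta basis, partners that sit close use each other's basis functions, so the complex and the saddle point both come out a few kcal/mol too low relative to the separated molecules.

The method can be changed next, with the structures kept. On the geometries optimised at B3LYP-D3(BJ)/def2-SVP, the saddle point's and those of the minima on both sides, the barrier in electronic energy above the separated molecules in the gas phase comes to 8.5 kcal/mol at B3LYP-D3(BJ)/def2-SVP, 12.6 kcal/mol at M06-2X/6-311+G(d,p), 7.4 kcal/mol at PBE0-D3(BJ)/def2-SVP, 16.1 kcal/mol at ωB97X-D/def2-TZVP and 13.8 kcal/mol at ωB97M-V/def2-TZVP. The level of the geometries themselves serves as the reference for the shifts. Going from B3LYP-D3(BJ)/def2-SVP to M06-2X/6-311+G(d,p)//B3LYP-D3(BJ)/def2-SVP, in electronic energy in the gas phase, raises the barrier, counted from the separated molecules, by 4.1 kcal/mol. In the same direction, going from B3LYP-D3(BJ)/def2-SVP to ωB97X-D/def2-TZVP//B3LYP-D3(BJ)/def2-SVP, in electronic energy in the gas phase, raises the barrier, counted from the separated molecules, by 7.6 kcal/mol. By contrast, going from B3LYP-D3(BJ)/def2-SVP to PBE0-D3(BJ)/def2-SVP//B3LYP-D3(BJ)/def2-SVP, in electronic energy in the gas phase, lowers the barrier, counted from the separated molecules, by 1.1 kcal/mol.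

The path ends at the closed ring. The step has a reaction energy of -27.0 kcal/mol between the minima at the two ends of the path, in electronic energy at ωB97M-V/def2-TZVP//B3LYP-D3(BJ)/def2-SVP in the gas phase. The same path carries a reaction energy of -19.9 kcal/mol between the minima at the two ends of the path, in electronic energy at B3LYP-D3(BJ)/def2-SVP in the gas phase. The calculation also gives a reaction energy of -33.2 kcal/mol between the separate, relaxed molecules of the two sides, in electronic energy at ωB97M-V/def2-TZVP//B3LYP-D3(BJ)/def2-SVP in the gas phase. The blind forecast of -30.0 kcal/mol for the reaction energy in electronic energy between the separate, relaxed molecules of the two sides at ωB97M-V/def2-TZVP//B3LYP-D3(BJ)/def2-SVP in the gas phase proved 3.2 kcal/mol too high.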